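I start with the drawing: `CC(=O)O/[CH:7]=[CH:1]/[CH:9]=[CH2:3].FC(F)[CH:4]=[O:6]>>CC(=O)O[C@@H:7]1[CH:1]=[CH:9][CH2:3][O:6][C@@H:4]1C(F)F`. C7 carries the ester oxygen. C4 carries the difluoromethyl group and belongs to the aldehyde. O6 is the carbonyl oxygen on C4. C3 is a bare methylene end of the diene. As drawn, from left to right, this step is a hetero-Diels-Alder reaction of a diene with a heterodienophile.

I read off the bond changes next. C7-C4 forms. C3-O6 forms. C4-O6 drops to a single bond. C7-C1 drops to a single bond. C9-C3 drops to a single bond. C1-C9 rises to a double bond. The product is a ring of six atoms.

Now, how high is the climb? The forecaster reasoned that the ester oxygen on C7 should donate into the diene and raise its highest occupied orbital. It reasoned that the difluoromethyl group should lower the empty orbital of the carbonyl. The forecaster expected these effects to bring the barrier well below that of an unactivated aldehyde with butadiene.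

And how deep is the end point? The forecaster reasoned that two pi bonds should become two sigma bonds while a new carbon-carbon pi bond should appear. It thought the strong carbonyl pi bond should make the step less exothermic than an all-carbon one. It expected the step to stay clearly downhill.

I need a convention before I commit to any number: unless the sentence names something else, read every energy as electronic energy at ωB97M-V/def2-TZVP on geometries from B3LYP-D3(BJ)/def2-SVP in the gas phase and every barrier as measured from the separated molecules. The calculation gives a barrier of 20.4 kcal/mol above the separated molecules, in electronic energy at ωB97M-V/def2-TZVP//B3LYP-D3(BJ)/def2-SVP in the gas phase. Concerning the climb, the blind forecast of 21.0 kcal/mol for the barrier in electronic energy above the separated molecules at ωB97M-V/def2-TZVP//B3LYP-D3(BJ)/def2-SVP in the gas phase lies 0.6 kcal/mol over the calculated value and counts as a hit.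

That is the bare electronic energy. I keep the same saddle point and walk through the other kinds of energy. The first term to add is the vibrational energy that a molecule keeps even in its lowest state. With it I have a barrier of 22.6 kcal/mol above the separated molecules, in electronic energy with zero-point energy at ωB97M-V/def2-TZVP//B3LYP-D3(BJ)/def2-SVP in the gas phase. Enthalpy is next, and I write down a barrier of 21.4 kcal/mol above the separated molecules, in enthalpy at ωB97M-V/def2-TZVP//B3LYP-D3(BJ)/def2-SVP in the gas phase. Then comes free energy, where I find a barrier of 37.0 kcal/mol above the separated molecules, in free energy (harmonic, 1 atm) at ωB97M-V/def2-TZVP//B3LYP-D3(BJ)/def2-SVP in the gas phase. Now the low modes, and I note a barrier of 37.3 kcal/mol above the separated molecules, in free energy (low modes after Grimme, 1 atm) at ωB97M-V/def2-TZVP//B3LYP-D3(BJ)/def2-SVP in the gas phase. Now the standard state. I see a barrier of 35.1 kcal/mol above the separated molecules, in free energy (harmonic, 1 M) at ωB97M-V/def2-TZVP//B3LYP-D3(BJ)/def2-SVP in the gas phase. Beside it I place a barrier of 35.4 kcal/mol above the separated molecules, in free energy (low modes after Grimme, 1 M) at ωB97M-V/def2-TZVP//B3LYP-D3(BJ)/def2-SVP in the gas phase.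

I go back to the bare electronic energy. I hold the geometries fixed and vary the level of theory. One set of structures, the saddle point and the minima on both sides as optimised at B3LYP-D3(BJ)/def2-SVP, gives a barrier in electronic energy above the separated molecules in the gas phase of 12.9 kcal/mol at B3LYP-D3(BJ)/def2-SVP, 21.6 kcal/mol at B3LYP/6-31G(d), 16.8 kcal/mol at PBE0-D3(BJ)/def2-TZVP, 22.9 kcal/mol at ωB97X-D/def2-TZVP and 20.4 kcal/mol at ωB97M-V/def2-TZVP. I take the shifts one by one. First, in electronic energy in the gas phase, the change from B3LYP-D3(BJ)/def2-SVP to B3LYP/6-31G(d)//B3LYP-D3(BJ)/def2-SVP raises the barrier, counted from the separated molecules, by 8.7 kcal/mol. Next, in electronic energy in the gas phase, the change from B3LYP-D3(BJ)/def2-SVP to PBE0-D3(BJ)/def2-TZVP//B3LYP-D3(BJ)/def2-SVP raises the barrier, counted from the separated molecules, by 3.9 kcal/mol. Last, in electronic energy in the gas phase, the change from B3LYP-D3(BJ)/def2-SVP to ωB97X-D/def2-TZVP//B3LYP-D3(BJ)/def2-SVP raises the barrier, counted from the separated molecules, by 10.0 kcal/mol.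

That settles the climb for me. Where does the step lead?

I reach a reaction energy that comes to -29.0 kcal/mol between the minima at the two ends of the path, in electronic energy at ωB97M-V/def2-TZVP//B3LYP-D3(BJ)/def2-SVP in the gas phase. I also note a reaction energy that comes to -26.2 kcal/mol between the minima at the two ends of the path, in electronic energy at B3LYP-D3(BJ)/def2-SVP in the gas phase. I record a reaction energy that comes to -33.2 kcal/mol between the separate, relaxed molecules of the two sides, in electronic energy at ωB97M-V/def2-TZVP//B3LYP-D3(BJ)/def2-SVP in the gas phase. Turning to the energy of the whole step, the blind forecast of -19.0 kcal/mol for the reaction energy in electronic energy between the separate, relaxed molecules of the two sides at ωB97M-V/def2-TZVP//B3LYP-D3(BJ)/def2-SVP in the gas phase lies 14.2 kcal/mol over the calculated value.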